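`Clc1cccc([C@@:6]23[CH:9]=[CH:1][C@@H:3]([CH:7]=[CH:2]2)[CH2:8][CH2:11]3)c1`

On C6 sits a meta-chlorophenyl group and on C3 sits one hydrogen: these two carbons are the bridgeheads of the bicyclic core in `Clc1cccc([C@@:6]23[CH:9]=[CH:1][C@@H:3]([CH:7]=[CH:2]2)[CH2:8][CH2:11]3)c1>>Clc1cccc(-[c:6]2[cH:9][cH:1][cH:3][cH:7][cH:2]2)c1.[CH2:8]=[CH2:11]`. Three two-carbon bridges link C6 to C3. One runs through C9 and C1, which share a double bond; another runs through C2 and C7, which also share a double bond; the remaining one runs through C11 and C8, a saturated pair of methylene groups. So C9, C2 and C11 stand next to C6, while C1, C7 and C8 stand next to C3. The chlorine sits on the aryl ring, meta to the carbon bonded to C6, and neither the chlorine nor that ring has a bond that changes in the drawn reaction.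

Now read the right-hand side. The saturated bridge has left the core as ethene, so C6-C11 and C3-C8 must both break. C6 goes from four carbon neighbours to three, and C3 goes from three carbon neighbours and a hydrogen to two carbon neighbours and a hydrogen. The two bridges with double bonds and the two bridgeheads make up a ring of six carbons, and the product draws this ring as a benzene ring. The aryl group stays on C6, which gives a biaryl with its chlorine still meta. One molecule gives two, and no atom on either side carries a formal charge. How high is the barrier to this loss of ethene?

Energies are electronic, at B3LYP-D3(BJ)/def2-SVP; the barrier is counted from the minimum at the reactant end of the path; each number in a solvent rests on single points at the gas-phase geometries and is set against the gas phase; 0.5 kcal/mol or less counts as about the same. The calculation finds a barrier of 25.6 kcal/mol in the gas phase for this step. In acetonitrile the conductor-like model lowers the barrier by 0.5 kcal/mol and SMD leaves it unchanged to the tenth of a kcal/mol: both count as about the same as in the gas phase. In toluene the conductor-like model lowers the barrier by 0.3 kcal/mol and SMD raises it by 0.3 kcal/mol: both count as about the same as in the gas phase. Acetonitrile and toluene leave the barrier about where the other does, 0.2 kcal/mol apart, both in the conductor-like model. The charges are IAO charges. The labelled atoms are the eight carbons of the bicyclic core, and at them C6-C11 and C3-C8 break, C8-C11 rises to a double bond, C6-C9, C6-C2, C1-C3 and C3-C7 gain double-bond character, and C9-C1 and C7-C2 give up double-bond character. The labelled atoms bear about as much charge, whatever its sign, at the transition state as at the reactant end of the path. Take 100 steps computed alike whose labelled atoms bear about as much charge, signs aside, at the transition state: acetonitrile in the conductor-like model lowers the barrier in 46 of them, leaves it about the same in 36 and raises it in 18; this step is among the 36 with about the same barrier; in SMD acetonitrile leaves this step's barrier about the same. This step's gas-phase barrier is better taken from ωB97M-V/def2-TZVP, which on the same geometries gives 32.7 kcal/mol.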